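`O=[S:8]1(=O)[CH2:2][C:3](c2ccccc2F)=[C:5](C(F)(F)F)[CH2:4]1`

Start with the five-membered ring on the board. Its sulfur, S8, carries two oxygens and is bonded to two methylene carbons, C2 and C4. C2 sits next to C3, which bears the fluorinated phenyl group. C4 sits next to C5, which bears the trifluoromethyl group. C3 and C5 share the ring's double bond. Here is the step you have to run in your head: `O=[S:8]1(=O)[CH2:2][C:3](c2ccccc2F)=[C:5](C(F)(F)F)[CH2:4]1>>O=[S:8]=O.Fc1ccccc1[C:3](=[CH2:2])[C:5](C(F)(F)F)=[CH2:4]`. As drawn, from left to right, this step is a cheletropic loss of sulfur dioxide from a 3-sulfolene to a diene.

Which bonds change? C2-S8 and C4-S8 break, C3-C5 drops to a single bond, and C2-C3 and C5-C4 each rise to a double bond. Sulfur leaves with its two oxygens, and the carbons C2, C3, C5 and C4 remain as a chain.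

What would you expect from these structures alone? The forecaster pictured one transition state with both carbon-sulfur bonds stretched, and it expected no intermediate. The forecaster reasoned that electron density left on C4 would spread through the allylic system onto C3, where the aryl ring could conjugate with it. Density left on C2 should end up on C5, and the trifluoromethyl group there should offer less stabilization. C4-S8 should therefore loosen first, with C2-S8 following in one motion. The forecaster argued that a step costing electronic energy would place the transition state centrally. It also reasoned that two strong carbon-sulfur bonds would have to break and that the aryl group would lower the barrier only modestly.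

Now open the calculation. Unless something else is named, an energy here is an electronic energy at B3LYP-D3(BJ)/def2-SVP in the gas phase, and a barrier is counted from the minimum at the reactant end of the path. By bond order is meant the Wiberg bond order in the IAO basis. Keep your eye on S8 and its two carbons: at 2% of the stretch of the path in which the bonds change the electronic energy at B3LYP-D3(BJ)/def2-SVP in the gas phase is 7.1 kcal/mol above the minimum at the reactant end of the path, with C2-S8 at 1.86 Å (bond order 0.71), C4-S8 at 1.89 Å (0.70).

Where does the transition state lie? The transition state lies at 49% of the stretch of the path in which the bonds change. As for its position, the blind forecast that the transition state would be central holds: judged by how far the bond changes have come, the transition state is central. How high is that point? The climb comes out as a barrier of 21.1 kcal/mol in electronic energy above the minimum at the reactant end of the path at B3LYP-D3(BJ)/def2-SVP in the gas phase. Beside it stands a barrier of 34.8 kcal/mol in electronic energy above the minimum at the reactant end of the path at ωB97M-V/def2-TZVP//B3LYP-D3(BJ)/def2-SVP in the gas phase. The blind forecast of 34.0 kcal/mol for the barrier in electronic energy above the minimum at the reactant end of the path at B3LYP-D3(BJ)/def2-SVP in the gas phase came out 12.9 kcal/mol too high.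

Do the two carbon-sulfur bonds change together or one after the other? C4-S8 reaches half of its change at 43% of the stretch of the path in which the bonds change, and C2-S8 reaches half of its change at 49% of that stretch. On the sequence, the blind forecast that C4-S8 would change before C2-S8 along the path has the numbers leaning in its favor: they put C4-S8 ahead, though not by enough on every measure for a firm call. The forecast that the path would run in one stage holds: along the path the bonds change in one stage.

Look once more at C2-S8 and C4-S8: at 50% of the stretch of the path in which the bonds change the electronic energy at B3LYP-D3(BJ)/def2-SVP in the gas phase is 21.1 kcal/mol above the minimum at the reactant end of the path, with C2-S8 at 2.25 Å (bond order 0.37), C4-S8 at 2.40 Å (0.30). The point at 50% of that stretch is not the path's end: its energy stands 19.8 kcal/mol above the minimum at the product end of the path. The calculation gives a reaction energy in electronic energy between the minima at the two ends of the path at B3LYP-D3(BJ)/def2-SVP in the gas phase that comes to 1.3 kcal/mol. The def2-SVP basis is too small for the bonds of oxidised sulfur. B3LYP-D3(BJ)/def2-SVP puts this step's reaction energy too low: on the same geometries ωB97M-V/def2-TZVP gives +13.2 kcal/mol.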